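`C[C:9]1(C)[C:8](=O)[O:7][C@H:5]1c1ccccc1F`

A: Start with what sits on the ring. C9 carries two methyl groups, C8 carries the carbonyl oxygen, and C5 carries a hydrogen and a fluorophenyl group. O7 links C5 to C8, and C9 is bonded to both C8 and C5.

B: And the size of the ring?

A: Four atoms make up the drawn lactone ring.

B: Write the change out, then.

A: Drawn whole, the step is `C[C:9]1(C)[C:8](=O)[O:7][C@H:5]1c1ccccc1F>>C[C:9](C)=[C:8]=O.Fc1ccccc1[CH:5]=[O:7]`.

A: As drawn, from left to right, this step is a [2+2] cycloreversion of a beta-lactone to a ketene and a carbonyl compound.

B: Which bonds change, as drawn?

A: C9-C5 breaks and O7-C8 breaks. C9-C8 rises to a double bond, and C5-O7 rises to a double bond.

B: So one fragment takes C9 and C8, and the other takes C5 and O7?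

A: Yes. C9 keeps its two methyl groups and C8 keeps its carbonyl oxygen. C5 keeps its hydrogen and the fluorophenyl group, and O7 stays bonded to C5 alone.

B: Before any calculation, what would one have said from the structures alone?

A: The forecaster reasoned that C9-C5 would be the weakest link of the ring. It reasoned that partial radical or cationic character at the benzylic C5 would be stabilised by the aryl ring.

B: And the other ring bond?

A: It expected the ester linkage O7-C8 to resist stretching until the new double bonds made its rupture favourable.

B: What did that add up to for the path?

A: The forecaster concluded that C9-C5 would change first and O7-C8 later. One would expect a path in two stages. It judged that the transition state would be late, with C9-C5 largely broken and O7-C8 nearly intact.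

B: And the height of the barrier?

A: The forecaster argued that the two methyl groups on C9 and the benzylic character at C5 would lower the barrier. It also reasoned that bond breaking would have to come before the new double bonds compensated.

B: Now the calculation. What do we watch along the path?

A: By bond order is meant the Wiberg bond order in the IAO basis, by charge the IAO charge. What follows is electronic energy at B3LYP-D3(BJ)/def2-SVP in the gas phase wherever nothing else is named, with each barrier counted from the minimum at the reactant end of the path. The bonds to watch along the path are C9-C5 and O7-C8.

B: Where do those two bonds stand on the way up?

A: At 25% of the stretch of the path in which the bonds change the electronic energy at B3LYP-D3(BJ)/def2-SVP in the gas phase is 32.8 kcal/mol above the minimum at the reactant end of the path, with C9-C5 at 1.81 Å (bond order 0.79), O7-C8 at 1.40 Å (0.94).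

B: Now the same two bonds at the next point.

A: At 75% of that stretch the energy is 52.8 kcal/mol, with C9-C5 at 2.51 Å (bond order 0.24), O7-C8 at 1.69 Å (0.53). The point at 75% of that stretch is not the path's end: its energy stands 26.6 kcal/mol above the minimum at the product end of the path. The calculation finds a 26.2 kcal/mol reaction energy in electronic energy between the minima at the two ends of the path at B3LYP-D3(BJ)/def2-SVP in the gas phase.

B: Where does the transition state lie in that stretch?

A: The transition state comes at 77% of the stretch of the path in which the bonds change. The blind forecast that the transition state would be late holds: judged by how far the bond changes have come, the transition state is late. O7-C8, though, is further broken by then than the forecaster expected in calling it nearly intact.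

B: How high is it?

A: The calculation gives the path a barrier of 53.0 kcal/mol in electronic energy above the minimum at the reactant end of the path at B3LYP-D3(BJ)/def2-SVP in the gas phase. Beside it stands a barrier of 61.3 kcal/mol in electronic energy above the minimum at the reactant end of the path at ωB97M-V/def2-TZVP//B3LYP-D3(BJ)/def2-SVP in the gas phase. On the height, the blind forecast of 40.0 kcal/mol for the barrier in electronic energy above the minimum at the reactant end of the path at B3LYP-D3(BJ)/def2-SVP in the gas phase lies 13.0 kcal/mol under the calculated value.

B: Do the two breaking bonds change together or one after the other?

A: C9-C5 reaches half of its change at 54% of the stretch of the path in which the bonds change, and O7-C8 reaches half of its change at 75% of that stretch. As to the sequence, the blind forecast that C9-C5 would change before O7-C8 along the path has the numbers leaning in its favour: they put C9-C5 ahead, though not by enough on every measure for a firm call.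

B: And the overall form of the path?

A: The forecast that the path would run in two stages does not hold: the path runs in one stage.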